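Which groups sit on the reacting atoms of `CC[CH:2]=[N+:1]=[N-:6].CN(C)[C:4]#[C:9]C>>CC[C@H:2]1[N:1]=[N:6][C:4](N(C)C)=[C:9]1C`? The step drawn here, read from left to right, is a 1,3-dipolar cycloaddition of a diazo compound to an alkyne.

In the diazo compound, C2 carries an ethyl group and one hydrogen and is double-bonded to N1, which bears the formal plus charge. N6 stands at the end of the chain and bears the formal minus charge. In the alkyne, C4 and C9 share the triple bond; C4 carries a dimethylamino group through its nitrogen, and C9 carries a methyl group.

Which bonds change between these atoms? C2-C9 forms between the diazo carbon and the methyl-bearing alkyne carbon, and N6-C4 forms between the end nitrogen and the amino-bearing carbon. C2-N1 drops to a single bond, and C4-C9 drops to a double bond.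

What is new in the product? The formal charges of N1 and N6 are gone, and a five-membered ring closes through the two new bonds. C2 is now a ring carbon with a defined stereocentre as drawn, bearing the ethyl group and its hydrogen.

Counted from the complex of the two partners: electronic energies, gas phase, geometries from B3LYP-D3(BJ)/def2-SVP throughout. From M06-2X/def2-TZVP to ωB97M-V/def2-TZVP this step's barrier goes from 24.8 kcal/mol to 22.8 kcal/mol: by -2.0 kcal/mol. Computed alike, 54 steps of its class show a median move of -1.5 kcal/mol; between -2.1 kcal/mol and -1.1 kcal/mol fall eight of ten moves: this step lies inside that span. For a next step computed alike, put the ωB97M-V/def2-TZVP barrier at the M06-2X/def2-TZVP barrier plus the class's median, allowance 0.6 kcal/mol: among the steps counted the allowance covered eight of ten or more. Left as they are, this step's two barriers are 2.0 kcal/mol apart; the median puts the sum at 23.3 kcal/mol, a distance of 0.5 kcal/mol: within the allowance. This step is itself among the 54 steps counted.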